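Start with the groups at the reacting atoms of this step: `N#C[C:1]1=[C:7](c2ccc(F)cc2)[C@@H:8]2O[C@H:3]1[CH:2]=[CH:6]2>>N#C[C:1]#[C:7]c1ccc(F)cc1.o1[cH:8][cH:6][cH:2][cH:3]1`. The step drawn here, read from left to right, is a retro-Diels-Alder loss of an alkyne from a 7-oxanorbornadiene to a furan. What stands on the left? One molecule, `N#C[C:1]1=[C:7](c2ccc(F)cc2)[C@H:8]2[CH:6]=[CH:2][C@@H:3]1O2`, a bicycle in which an oxygen bridges C3 and C8. What sits on its alkene carbons C1 and C7? C1 carries the cyano group, and C7 carries a phenyl ring with a fluorine para to it. And on the bridgehead carbons? C3 and C8 each carry one hydrogen and no other substituent. C6-C2 is the second double bond of the bicycle, with one hydrogen on each of its carbons. No atom on either side carries a formal charge. What stands on the right? Two molecules: the alkyne `N#C[C:1]#[C:7]c1ccc(F)cc1` and the furan `[cH:2]1[cH:6][cH:8]o[cH:3]1`. Which bonds are gone? Two of them, C8-C7 and C3-C1, each running from a bridgehead carbon to an alkene carbon. Which bonds are new? As drawn, no two atoms become bonded that were apart on the left; what is new on the right are multiple bonds. C1-C7 rises to a triple bond. C8-C6 rises to a double bond, C2-C3 rises to a double bond, and C6-C2 drops to a single bond. The ring of the furan has five atoms: the oxygen, C8, C6, C2 and C3. Both reaction energies are differences between the separate, relaxed molecules of the two sides, product side less reactant side; throughout this class one molecule becomes two; energies, geometries and harmonic frequencies alike come from B3LYP-D3(BJ)/def2-SVP, gas phase. This step's reaction energy is 13.5 kcal/mol in electronic energy and 10.4 kcal/mol with zero-point energy: a correction of -3.1 kcal/mol. Zero-point energy is what vibrations hold even at absolute zero; where one molecule splits, some of its vibrations turn into translation and rotation of the two parts, which takes from the product side's zero-point energy. Across all classes, over 8,144 computed steps in which one molecule becomes two (none larger than 24 non-hydrogen atoms), the correction has a median of -3.8 kcal/mol, and four in five lie between -5.0 kcal/mol and -2.4 kcal/mol; so a step of no known class is estimated by its electronic reaction energy less 3.8 kcal/mol, with 1.4 kcal/mol as the margin. Counting this class alone, 242 steps give a median correction of -3.8 kcal/mol, four in five between -4.4 kcal/mol and -3.0 kcal/mol; this step lies inside that range. To estimate the reaction energy with zero-point energy of a further step of this class, take 3.8 kcal/mol off its electronic reaction energy and allow 0.8 kcal/mol, that range's farthest reach from its median; the margins told here describe the correction's spread, not the reaction energy's accuracy. On this step the coarser rule gives 9.7 kcal/mol against 10.4 kcal/mol computed: 0.7 kcal/mol apart, inside the coarser rule's margin of 1.4 kcal/mol. With the class known, 13.5 kcal/mol less 3.8 kcal/mol comes to 9.7 kcal/mol, which leaves 0.7 kcal/mol to the computed 10.4 kcal/mol, inside the class's margin of 0.8 kcal/mol; the two estimates are equally close.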